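`[c:8]1([F:5])[c:4](-[n:6]2[c:9](c(C)c([n:7]2)C)[CH3:3])[cH:2]c(c(c1)Cl)OC/C=C/C`

Look first at what sits around N6-C4, the bond joining the pyrazole to the benzene ring in `[c:8]1([F:5])[c:4](-[n:6]2[c:9](c(C)c([n:7]2)C)[CH3:3])[cH:2]c(c(c1)Cl)OC/C=C/C`. Around N6-C4, N7 is bare, C9 bears a methyl group, C2 bears a hydrogen and C8 bears a fluorine. A butenyloxy chain hangs from the ring carbon bonded to C2, a chlorine sits on the ring carbon beside that one, and a ring hydrogen lies between the chlorine's carbon and C8. No bond forms or breaks: this is a biaryl-type turn through the plane. On the pyrazole, the carbon bonded to C9 carries a methyl group of its own, and so does the carbon bonded to N7. Both geometries and energies stem from OrbMol v2, a neural network potential. What does it cost to carry the pyrazole past the benzene ring?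

Seeing only the drawing and the motion, the forecaster pictured the methyl on C9, pinned by the neighbouring ring methyl, pressing on the hydrogen of C2 in the flat form, a real but modest clash that bending and rotating the methyl could ease. That hydrogen, the forecaster reasoned, had little room to yield, with the alkoxy group beside it. On the other side there was no jam at N7, whose lone pair took up little space, yet that lone pair faced the electron-rich fluorine on C8, and the electrostatic cost made the route dearer than for a plain methyl-bearing phenylpyrazole. Conjugation between the rings, the forecaster thought, gave some energy back in the flat form and offset part of the strain. The forecaster therefore settled on a barrier on the low side. For the start it pictured a strongly twisted form, with the methyl clash and the lone-pair repulsion both pushing out of the plane and weak conjugation holding the rings short of perpendicular.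

Now follow the path the calculation traced, atom by atom. At the transition state C9 faces C2 and N7 faces C8. The twist about N6-C4 runs from about 60° through 0° at the transition state to about 65°. At the saddle point the torsion C9-N6-C4-C8 comes to 180°. Where C9 passes C2, the nearest approach is H3···H2 at 2.00 Å, and where N7 passes C8, N7···F5 closes to 2.58 Å in the transition state. N6-C4 goes from 1.41 Å in the form it leaves to 1.42 Å in the transition state and to 1.41 Å in the form it reaches. The angle N7-N6-C4 runs from 121° through 118° at the saddle to 120°.

Now the energies. Gas-phase electronic energy is meant, counted from the first minimum, unless said otherwise. The turn costs a barrier of 7.4 kcal/mol in electronic energy. The path started from one initial conformer. The same path carries a barrier of 8.5 kcal/mol in free energy at 298 K, low modes treated after Grimme. The end lies at 0.7 kcal/mol in electronic energy against the start, which counts as level. The free energy of the step at 298 K comes to 0.3 kcal/mol. The potential aims to copy ωB97M-V with def2-TZVPD.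

Now set the forecast beside the calculation. On the barrier in electronic energy the forecaster said 4.5 kcal/mol, which is 2.9 kcal/mol too low. The guess for the twist at the start, 55°, lay about 5° too narrow. Keep a last limit in mind for all of this. A second flat form, C9 beside C8, was left out.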